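Reactant end of the path, every bond still as drawn on the left: `[CH:3]#[N+:5][S-:2].C[C:6](c1ncco1)=[O:8]>>C[C@:6]1(c2ncco2)[S:2][N:5]=[CH:3][O:8]1`. The step drawn here, read from left to right, is a 1,3-dipolar cycloaddition of a nitrile sulfide to a carbonyl group.

Notes to self, left side, one partner at a time. The nitrile sulfide `[CH:3]#[N+:5][S-:2]` is a chain of three heavy atoms. C3 is at one end, and it carries one hydrogen and nothing else beyond its triple bond to N5. N5 is the middle atom and has the formal plus charge. S2 is at the other end, singly bonded to N5, with the formal minus charge and no substituent of its own.

The other partner, `C[C:6](=[O:8])c1ncco1`, is a methyl ketone. Its carbonyl carbon C6 is doubly bonded to O8 and carries two groups: a methyl group and an oxazole ring. That ring is five-membered and is attached to C6 through its ring carbon lying between the ring nitrogen and the ring oxygen. O8 is terminal, with nothing on it but C6.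

Now the changes, read straight from the two sides of the arrow. Each end of the chain goes to one atom of the carbonyl group, so two bonds form: C3-O8 and S2-C6. Nothing on the list of changes breaks outright. Two existing bonds lose order instead. C3-N5 is triple on the left and double on the right, and O8-C6 drops to a single bond.

The right side, then. The product `C[C@@:6]1(c2ncco2)[O:8][CH:3]=[N:5][S:2]1` has a new five-membered ring, separate from the oxazole ring, which comes through untouched. Going round the new ring: C6, S2, N5, C3, O8, and back to C6. Both formal charges are gone. C3 still carries its hydrogen and now has O8 and N5 as neighbours. C6 now has four different groups on it (methyl, the oxazole ring, O8 and S2), and it is drawn with one definite configuration.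

A bond's progress is the share made of its change in Wiberg bond order from end to end of the path; the energies, electronic, in the gas phase, at B3LYP-D3(BJ)/def2-SVP, count from the complex of the two partners. The step has a barrier of 11.7 kcal/mol and a reaction energy of -23.0 kcal/mol. The saddle point in numbers: C3-O8 1.89 Å (bond order 0.36) and S2-C6 2.76 Å (bond order 0.26). At the saddle point the two forming bonds have come 31% of their way on the mean; its class, 56 steps computed alike, has a median of 32%, with eight of ten from 29% to 34%: this step lies inside that span. These steps split at their median reaction energy, -23.5 kcal/mol: the more downhill half has its saddle points at a median of 31%, the other half at 32%: within a point of each other: in this class the two halves do not part; this step is of the less downhill half. Three classes, computed alike and ordered by their median reaction energies, each with that median and, behind it, the median of how far the bonds have come at its saddle points: a 1,3-dipolar cycloaddition of a nitrile ylide to an alkene, 168 steps: -61.8 kcal/mol, 23%; this step's class, 56 steps: -23.5 kcal/mol, 32%; a cheletropic loss of carbon monoxide from a cyclic ketone to a diene, 386 steps: +28.9 kcal/mol, 58%. Eight of ten or more of the steps of this step's class keep within 3 points of its median; allow for as much on a next step of the class. B3LYP-D3(BJ)/def2-SVP puts this step's reaction energy too high: on the same geometries ωB97M-V/def2-TZVP gives -31.5 kcal/mol. At ωB97M-V/def2-TZVP the median reaction energy for this step's class would be about -36 kcal/mol in place of -23.5 kcal/mol. At ωB97M-V/def2-TZVP the median reaction energy for the 1,3-dipolar cycloaddition of a nitrile ylide to an alkene would be about -70 kcal/mol in place of -61.8 kcal/mol.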